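Take a look at the step on the board: `[CH2:8]=[N+:1]=[N-:6].N#Cc1cccc([C:7]#[CH:9])c1>>N#Cc1cccc([C:7]2=[CH:9][CH2:8][N:1]=[N:6]2)c1`. What went through the forecaster's mind at the sight of these structures? The forecaster thought at once of a ring closing through a single transition state, with both new bonds partly made there. The step drawn here, read from left to right, is a 1,3-dipolar cycloaddition of a diazo compound to an alkyne. Partner A is `[CH2:8]=[N+:1]=[N-:6]`, which bears N1, N6 and C8, and partner B is `[CH:9]#[C:7]c1cccc(C#N)c1`, which bears C7 and C9.

Now read the drawing with me, as anybody could with nothing but a pencil. Which atoms have to meet? C8, the carbon of partner A, must bond to C9, the terminal alkyne carbon of partner B. N6, the end nitrogen of partner A, must bond to C7, the carbon that bears the aryl ring with its cyano group. C8-C9 forms and N6-C7 forms. N1 stays between C8 and N6, C8-N1 drops to a single bond, and C9-C7 drops from a triple to a double bond. The ring of the product holds five atoms: C7, C9, C8, N1 and N6.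

What would you make of this with no computer at hand? The forecaster reasoned that the carbon end of the dipole was the more reactive end. It reasoned that C9, the unsubstituted alkyne carbon, was the more electrophilic site. From this the forecaster expected C8-C9 to run ahead of N6-C7. The forecaster guessed a length for each of the two at the transition state, with C8-C9 substantially advanced and N6-C7 lagging.

How high should the climb be? The forecaster reasoned that the linear alkyne would have to bend to reach the transition state, and that this would add to the barrier. The forecaster reasoned that the cyano group would make the alkyne poorer in electrons, and that this would lower the barrier somewhat. The forecaster guessed a single figure for the barrier.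

And what should the transition state look like? The forecaster expected a strongly exothermic step because two pi bonds would be traded for two sigma bonds. The forecaster concluded that the transition state would resemble the reactants and would lie early.

Now turn to the calculation, and begin with the two ends of the path. Keep this convention in your notes: what follows is electronic energy at M06-2X/def2-TZVP on geometries from B3LYP-D3(BJ)/def2-SVP in the gas phase wherever nothing else is named, with each barrier counted from the separated molecules. For the step as a whole you get a reaction energy in electronic energy between the separate, relaxed molecules of the two sides at M06-2X/def2-TZVP//B3LYP-D3(BJ)/def2-SVP in the gas phase that comes to -54.0 kcal/mol.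

And how high is the pass on the way there? The barrier in electronic energy above the separated molecules in the gas phase, always with the saddle point and the minima on both sides as optimised at B3LYP-D3(BJ)/def2-SVP, comes to 11.5 kcal/mol at B3LYP-D3(BJ)/def2-SVP, 13.4 kcal/mol at M06-2X/6-31G(d), 11.8 kcal/mol at PBE0-D3(BJ)/def2-TZVP, 15.5 kcal/mol at ωB97X-D/6-311+G(d,p) and 16.4 kcal/mol at M06-2X/def2-TZVP. The blind forecast of 14.0 kcal/mol for the barrier in electronic energy above the separated molecules at M06-2X/def2-TZVP//B3LYP-D3(BJ)/def2-SVP in the gas phase came out 2.4 kcal/mol too low.

Now stand on the saddle point itself, where the reacting atoms form a ring of five atoms. The optimised structure carries a single imaginary frequency of 458i cm-1. What moves in that mode? C8-C9 makes up 77% of the stretching of the two forming bonds in the imaginary mode, and N6-C7 makes up 23% of the stretching of the two forming bonds in the imaginary mode.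

Take the carbon-carbon bond next. In the calculation you find C8-C9 measuring 2.16 Å at the transition state, and then C8-C9 measuring 1.49 Å at the product end of the path. The blind forecast of 2.22 Å for C8-C9 at the transition state came out 0.06 Å too long, which counts as a hit.

Now the carbon-nitrogen bond. Here you find N6-C7 measuring 2.54 Å, and then N6-C7 measuring 1.44 Å at the product end of the path. The blind forecast of 2.55 Å for N6-C7 at the transition state came out 0.01 Å too long, which counts as a hit.

Lengths are one ruler, and you will want two others. By bond order is meant the Wiberg bond order in the IAO basis, by charge the IAO charge, at B3LYP-D3(BJ)/def2-SVP.

Where does the charge go? Partner A has given up 0.15 e of charge at the transition state, and partner B has taken up 0.15 e of charge at the transition state. Follow it atom by atom. C8 carries a charge of -0.42 e on C8 at the reactant end of the path, then a charge of -0.28 e on C8 at the transition state. N6 carries a charge of -0.15 e on N6 at the reactant end of the path, then a charge of -0.08 e on N6 at the transition state. On partner B, C7 carries a charge of -0.03 e on C7 at the reactant end of the path, then a charge of -0.07 e on C7 at the transition state.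

What of the bonds already present in the two molecules? The saddle point has a C8-N1 bond order of 1.31, a C9-C7 bond order of 2.52 and an N1-N6 bond order of 2.34.

And the path as a whole? Along the path the bonds change in one stage, and along the path C8-C9 changes before N6-C7.

Last question for today: how far have the two new bonds come? At the saddle point you read a C8-C9 bond order of 0.35 at the transition state and an N6-C7 bond order of 0.18. C8-C9 has made 33% of its change in bond order, and N6-C7 has made 16% of its change in bond order. The two forming bonds have made 25% of their change in bond order on average. The blind forecast that the transition state would be early holds: the saddle point is early.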